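`C[CH:9]=[N+:8]=[N-:3].C[C:6](C1CC1)=[CH2:5]`

Five atoms make up the ring in which the bonds change: C9, N8 and N3 from the diazo compound, C6 and C5 from the alkene. The reaction as drawn is `C[CH:9]=[N+:8]=[N-:3].C[C:6](C1CC1)=[CH2:5]>>C[C@H:9]1[N:8]=[N:3][C@:6](C)(C2CC2)[CH2:5]1`. As drawn, from left to right, this step is a 1,3-dipolar cycloaddition of a diazo compound to an alkene.

Read the left side atom by atom. C9 carries a methyl group and one hydrogen and is double-bonded to N8, which bears the positive charge. N3, at the end of the chain, bears the negative charge and has no other neighbour. N8 stands between C9 and N3, so the diazo compound brings three atoms to the ring and the alkene brings two. In the alkene, C5 is the methylene end with its two hydrogens, and C6 carries a methyl group and a cyclopropyl ring.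

On the right side, C9-C5 forms and N3-C6 forms. C9-N8 drops to a single bond, and so does C5-C6. The cyclopropyl ring is drawn the same on both sides. C9 is now joined to N8, C5 and its methyl group, and keeps its hydrogen. C6 is joined to N3, C5, its methyl group and the cyclopropyl ring. The product ring holds both nitrogens side by side, and C9 and C6 are both drawn as stereocentres.

What the drawing leaves open is the energy along the path and where the transition state stands on it. The setting, unless another is named: electronic energy, B3LYP-D3(BJ)/def2-SVP, the gas phase, with a barrier measured from the complex of the two partners. By bond order is meant the Wiberg bond order in the IAO basis.

Start with the pairs C9 and C5, and N3 and C6: in the calculation, the point at 26% of the stretch of the path in which the bonds change has an electronic energy at B3LYP-D3(BJ)/def2-SVP in the gas phase of 15.5 kcal/mol above the complex of the two partners, with 2.37 Å for C9-C5 (bond order 0.21), 2.42 Å for N3-C6 (0.16).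

Where does the transition state lie for the ring through C9, N8, N3, C6 and C5? The transition state comes at 35% of the stretch of the path in which the bonds change.

How high is the saddle point on the way to C9-C5 and N3-C6? The calculation gives a 16.8 kcal/mol barrier at B3LYP-D3(BJ)/def2-SVP in the gas phase, in electronic energy, above the complex of the two partners. Beside it stands a 19.0 kcal/mol barrier at ωB97M-V/def2-TZVP//B3LYP-D3(BJ)/def2-SVP in the gas phase, in electronic energy, above the complex of the two partners.

How far have C9-N8, C5-C6 and the two new bonds come there? Judged by how far the bond changes have come at the transition state, 31% on average (under 40% early, over 60% late), the transition state is early; the per cent of the stretch says where it lies on the way, which is another measure. Along the path the bonds change in one stage.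

Turn once more to C9-C5 and N3-C6, the two bonds that close the ring: on the computed path, the point at 99% of the stretch of the path in which the bonds change has an electronic energy at B3LYP-D3(BJ)/def2-SVP in the gas phase of 23.5 kcal/mol below the complex of the two partners, with 1.57 Å for C9-C5 (bond order 0.97), 1.66 Å for N3-C6 (0.85). The path goes on beyond the point at 99% of that stretch: the energy there is still 6.7 kcal/mol above the minimum at the product end of the path. The step as a whole comes out with a -30.2 kcal/mol reaction energy at B3LYP-D3(BJ)/def2-SVP in the gas phase, in electronic energy, between the minima at the two ends of the path. On the same geometries the more reliable ωB97M-V/def2-TZVP gives this step a reaction energy of -38.4 kcal/mol.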